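`COC(=O)c1ccc([C:8]#[CH:3])cc1.C[BH:4]C`

A lone hydrogen sits on C3, a benzene ring on C8, and two methyl groups and H4 on B4 in the step `COC(=O)c1ccc([C:8]#[CH:3])cc1.C[BH:4]C>>COC(=O)c1ccc(/[CH:8]=[CH:3]/[B:4](C)C)cc1`. The step drawn here, read from left to right, is a hydroboration of an alkyne by a free monomeric borane, boron and hydrogen adding to one side over four centres. Two molecules stand on the left. The first, `[CH:3]#[C:8]c1ccc(C(=O)OC)cc1`, is a terminal alkyne: C3 is the end carbon of the triple bond, and C8 is the inner carbon, joined directly to the ring. That ring has six carbon atoms and carries a methyl ester group para to the alkyne. The second molecule, `C[BH:4]C`, is dimethylborane, a boron atom bearing two methyl groups and one hydrogen. One molecule stands on the right, `COC(=O)c1ccc(/[CH:8]=[CH:3]/[B:4](C)C)cc1`, an alkenyl borane. New on this side are C3-B4 and C8-H4; gone is B4-H4. H4 passes from B4 to C8. The link C3-C8 is drawn as a triple bond on the left and as a double bond on the right. In the product, C3 bears B4, C8 and one hydrogen, while C8 bears the former H4, C3 and the ring. Boron therefore stands on the end carbon of the former alkyne, and the hydrogen from boron stands on the carbon that bears the ring. The double bond is drawn with the ring on C8 and the boron on C3 on opposite sides of it. B4 in the product bears C3 and the two methyl groups. Both levels are run on one set of geometries, from B3LYP-D3(BJ)/def2-SVP; each reaction energy is taken between the separate, relaxed molecules of the two sides; the energies are electronic, in the gas phase. At B3LYP-D3(BJ)/def2-SVP this step's reaction energy is -55.6 kcal/mol; at B3LYP-D3(BJ)/def2-TZVP it is -51.3 kcal/mol; the shift is +4.3 kcal/mol. For this class (155 counted steps), shifts run from +4.1 kcal/mol to +5.4 kcal/mol in eight cases of ten, with a median of +4.6 kcal/mol; among those counted, this step lies inside that span. With a further step of this class in hand, add 4.6 kcal/mol to the value at B3LYP-D3(BJ)/def2-SVP, and the result estimates that step's reaction energy at B3LYP-D3(BJ)/def2-TZVP; 0.8 kcal/mol is the margin (how far that span reaches from its median); such a margin covers the move from one level to the other and says nothing of the error left at the second. Worked on this step, -55.6 kcal/mol plus 4.6 kcal/mol makes -51.0 kcal/mol; at B3LYP-D3(BJ)/def2-TZVP the calculation gives -51.3 kcal/mol, 0.3 kcal/mol away, inside the margin; the rule aside, 4.3 kcal/mol separates the value at B3LYP-D3(BJ)/def2-SVP from the value at B3LYP-D3(BJ)/def2-TZVP.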